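`CC[C:5](C)=[N+:3]=[N-:7].C[C:9]#[CH:2]`

Notes on a single swap. The diazo partner `CC[C:5](C)=[N+:3]=[N-:7]` has an ethyl and a methyl group on C5, and that carbon is the one that bonds to C2. C2 is the alkyne end that carries only a hydrogen. C9, the other alkyne carbon, holds the group that varies: a methyl group in `[CH:2]#[C:9]C`, a methoxymethyl group in `[CH:2]#[C:9]COC`. In the second group an oxygen sits one carbon away from C9. The methyl case as drawn is `CC[C:5](C)=[N+:3]=[N-:7].C[C:9]#[CH:2]>>CC[C@@:5]1(C)[N:3]=[N:7][C:9](C)=[CH:2]1`: C5-C2 forms, N7-C9 forms, C5-N3 drops to a single bond, C2-C9 drops from a triple to a double bond, and a ring of five atoms closes. The swap therefore sits directly on an atom that gains a new bond, N7-C9. C5 and its groups stay the same in both members.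

The forecaster pictured the diazo partner as an electron-rich dipole. It reasoned that the barrier would depend mainly on how easily the alkyne takes up electron density. It reasoned that a methyl group would do nothing to help. The forecaster thought the oxygen of the methoxymethyl group would pull density through the carbon-oxygen bond and ease the approach of the dipole. The ether oxygen could also add some electrostatic stabilization of the transition state, the forecaster argued. The forecaster expected the methoxymethyl alkyne to have the lower barrier. It judged how wide the gap between the two barriers would be.

For the energies, unless something else is named, an energy here is an electronic energy at ωB97M-V/def2-TZVP on geometries from B3LYP-D3(BJ)/def2-SVP in the gas phase, and a barrier is counted from the separated molecules. The blind forecast that the methoxymethyl member would have the lower barrier holds: the barrier in electronic energy above the separated molecules at ωB97M-V/def2-TZVP//B3LYP-D3(BJ)/def2-SVP in the gas phase for the methyl member, 13.4 kcal/mol, is higher than that for the methoxymethyl member, 9.3 kcal/mol. On the size of the difference, the blind forecast of 1.2 kcal/mol for the gap by which the methoxymethyl member would lie below the other, both barriers taken in electronic energy above the separated molecules at ωB97M-V/def2-TZVP//B3LYP-D3(BJ)/def2-SVP in the gas phase, came out 2.9 kcal/mol too small. Going from methyl to methoxymethyl on C9, the barrier in electronic energy above the separated molecules at ωB97M-V/def2-TZVP//B3LYP-D3(BJ)/def2-SVP in the gas phase of the methoxymethyl member lies 4.1 kcal/mol below that of the methyl member.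

Now the two transition states. The charges are IAO charges and the bond orders are of Wiberg's kind, in the IAO basis, at B3LYP-D3(BJ)/def2-SVP. The swap sits at one end of N7-C9, and C5-C2 closes at the other alkyne carbon. The two members are about the same in the C5-C2 distance, the N7-C9 distance, the charge on C5, the charge on N7 and the charge on C2, all at the transition state. As for the position along the path, the transition state is early in both members. On C9 itself, the charge on C9 at the transition state of the methoxymethyl member, -0.08 e, is more negative than that at the transition state of the methyl member, -0.05 e.

Where does the step end? Both members close to the ring drawn in `CC[C@]1(C)C=C(C)N=N1` and `CC[C@]1(C)C=C(COC)N=N1`. For these two products, the reaction energy in electronic energy between the separate, relaxed molecules of the two sides at ωB97M-V/def2-TZVP//B3LYP-D3(BJ)/def2-SVP in the gas phase for the methyl member, -60.0 kcal/mol, is higher than that for the methoxymethyl member, -62.0 kcal/mol. One more pair of barriers belongs in these notes: the barrier in electronic energy above the separated molecules at B3LYP-D3(BJ)/def2-SVP in the gas phase for the methoxymethyl member, 6.3 kcal/mol, is lower than that for the methyl member, 10.3 kcal/mol.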